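Which of the four paths that join these two molecules comes with the lowest barrier? Let us put them on the board: the diene `Cl[C:8]1=[CH:9]C[CH:5]=[CH:4]1` and the aldehyde `Fc1cc(F)cc([CH:3]=[O:6])c1`. Chlorine stands on C8, an inner carbon of the diene. C9 and C5 are the two ends of the diene, and the ring methylene links them. The aldehyde offers C3 and O6, joined by a double bond.

Two bonds form, one at each end of the diene, and we can pair the atoms in two ways. On the meta paths C9-C3 and C5-O6 form, as in `Cl[C:8]1=[CH:9]C[CH:5]=[CH:4]1.Fc1cc(F)cc([CH:3]=[O:6])c1>>Fc1cc(F)cc([C@@H:3]2[C@@H:9]3C[C@@H:5]([CH:4]=[C:8]3Cl)[O:6]2)c1`. On the para paths C5-C3 and C9-O6 form, as in `Cl[C:8]1=[CH:9]C[CH:5]=[CH:4]1.Fc1cc(F)cc([CH:3]=[O:6])c1>>Fc1cc(F)cc([C@H:3]2[C@H:5]3C[C@H:9]([C:8](Cl)=[CH:4]3)[O:6]2)c1`. Either way, C8-C4 rises to a double bond and C8-C9, C4-C5 and C3-O6 drop to single bonds. Each pairing carries two names, exo and endo, with its bonds unchanged. That gives us exo meta, exo para, endo para and endo meta, each with a ring of six reacting atoms at its transition state.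

Three questions, then. How far have the new bonds come at each transition state? How high is each barrier? And what do the transition states show when we set them side by side? The bond orders are of Wiberg's kind, in the IAO basis and the charges are IAO charges, at B3LYP-D3(BJ)/def2-SVP. Energies are given in electronic energy at ωB97M-V/def2-TZVP//B3LYP-D3(BJ)/def2-SVP in the gas phase and a barrier is counted from the separated molecules, unless something else is named.

We begin with the exo meta path. The two forming bonds have made 47% of their change in bond order on average at the transition state of the exo meta path, and at the transition state of the exo meta path, C5-O6 is less advanced than C9-C3. The optimised structure has a synchronicity of 0.83 at the transition state of the exo meta path. This path has a barrier of 18.5 kcal/mol in electronic energy above the separated molecules at ωB97M-V/def2-TZVP//B3LYP-D3(BJ)/def2-SVP in the gas phase on the exo meta path.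

Now we swap the pairing and stay exo. The two forming bonds have made 48% of their change in bond order on average at the transition state of the exo para path, alongside a synchronicity of 0.92 at the transition state of the exo para path. Here the calculation has a barrier of 21.2 kcal/mol in electronic energy above the separated molecules at ωB97M-V/def2-TZVP//B3LYP-D3(BJ)/def2-SVP in the gas phase on the exo para path.

The endo para path comes next. The two forming bonds have made 48% of their change in bond order on average at the transition state of the endo para path, and C5-C3 and C9-O6 are about equally far along at the transition state of the endo para path. Its saddle point shows a synchronicity of 0.95 at the transition state of the endo para path. The path has a barrier of 19.5 kcal/mol in electronic energy above the separated molecules at ωB97M-V/def2-TZVP//B3LYP-D3(BJ)/def2-SVP in the gas phase on the endo para path. Within the para pairing, the barrier in electronic energy above the separated molecules at ωB97M-V/def2-TZVP//B3LYP-D3(BJ)/def2-SVP in the gas phase on the exo para path, 21.2 kcal/mol, is higher than that on the endo para path, 19.5 kcal/mol.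

That leaves the endo meta path. The two forming bonds have made 47% of their change in bond order on average at the transition state of the endo meta path, alongside a synchronicity of 0.87 at the transition state of the endo meta path. The calculation assigns this path a barrier of 16.7 kcal/mol in electronic energy above the separated molecules at ωB97M-V/def2-TZVP//B3LYP-D3(BJ)/def2-SVP in the gas phase on the endo meta path.

Now all four barriers stand on the board. The endo meta path is favoured over the exo meta path, of the paths computed. Between that pair, from the exo meta path to the endo meta path the barrier in electronic energy above the separated molecules at ωB97M-V/def2-TZVP//B3LYP-D3(BJ)/def2-SVP in the gas phase goes down by 1.8 kcal/mol, from 18.5 kcal/mol to 16.7 kcal/mol. Between the two endo paths, from the endo para path to the endo meta path the barrier in electronic energy above the separated molecules at ωB97M-V/def2-TZVP//B3LYP-D3(BJ)/def2-SVP in the gas phase goes down by 2.8 kcal/mol, from 19.5 kcal/mol to 16.7 kcal/mol. Looking over the whole set, the lowest barrier in electronic energy above the separated molecules at ωB97M-V/def2-TZVP//B3LYP-D3(BJ)/def2-SVP in the gas phase in the series is 16.7 kcal/mol, on the endo meta path. At the other end of the board, the highest barrier in electronic energy above the separated molecules at ωB97M-V/def2-TZVP//B3LYP-D3(BJ)/def2-SVP in the gas phase in the series is 21.2 kcal/mol, on the exo para path.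

What do the four saddle points share? The transition state is central in all four paths. And what of O6, the atom that takes a new bond to carbon? For the meta pairing, the calculation has -0.48 e on O6 at the transition state of the exo meta path and -0.47 e on O6 at the transition state of the endo meta path. For the para pairing, it has -0.45 e on O6 at the transition state of the exo para path and -0.44 e on O6 at the transition state of the endo para path.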